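A: Begin with the groups next to the metal, here in the whole step: `CCCc1c([C:4](CCC)=[O:5])nnc2ncnn12.[IrH+:7]<-1<-2<-3<-45(<-[c]6([c-]4(C)[c]3([c]1(C)[c]26C)C)C)<-[NH2:3]CC[N:6]5S(=O)(=O)C>>CCCc1c([C@H:4](CCC)[OH:5])nnc2ncnn12.[Ir+:7]<-1<-2<-3<-45(<-[c]6([c]1(C)[c]2(C)[c]4(C)[c-]36C)C)[N:6](S(=O)(C)=O)CC[NH:3]5`

B: At the start Ir7 holds pentamethylcyclopentadienyl and a mesylated ethylenediamine. The charges drawn on the metal and on its ring cancel, and the complex is neutral.

A: H7 sits on Ir7, H3 sits on N3, and the mesyl group sits on N6. The ketone carbon C4 bears a propyl chain and a fused ring system rich in nitrogen.

B: The two molecules lie together as a single complex at the start and at the end. By the drawing, C4-H7 and O5-H3 form, and Ir7-H7 and N3-H3 break.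

A: What kind of step is it?

B: The change drawn is a transfer of two hydrogens, one from iridium and one from nitrogen, to a carbonyl group.

A: And the method?

B: The neural network potential OrbMol v2 gave the energies and coordinates.

A: Now the forecast.

B: The forecaster had the drawing, the kind of step, the method and a note on the starting form, and no number. The forecaster reasoned that the mesyl group on N6 made H3 fairly acidic and the metal somewhat less hydridic, while the electron-rich ring ligand pushed density back onto Ir7. It judged the carbonyl strongly activated, with C4 attached to an electron-poor fused nitrogen heterocycle that made it a good hydride acceptor. It took the propyl groups to twist the carbonyl partly out of conjugation, adding crowding yet raising its electrophilicity. Starting from a hydrogen-bonded encounter complex, it foresaw a modest barrier and a concerted, asynchronous path, with the hydride moving first while H3 stayed mostly on N3. An activated ketone, it reasoned, meant an early saddle point, with Ir7-H7 stretched only slightly and C4-H7 still long. It pictured the product as an unsaturated amido complex holding the alcohol through a hydrogen bond to the amido nitrogen, and it judged the loss of the activated carbonyl enough to make the step mildly downhill.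

A: And the calculation?

B: OrbMol v2 aims to copy ωB97M-V/def2-TZVPD; a small network trained at that level on like steps corrected the electronic energies.

A: On to the energies.

B: The scale is gas-phase electronic energy, from the starting minimum. The step passes through a saddle point 18.3 kcal/mol above the start. The barrier counts from a single arrangement and conformer of the partners, and a lower one may exist. The guess for the barrier, 9.5 kcal/mol, ended up 8.8 kcal/mol too low. That saddle point demands 16.4 kcal/mol for the reverse step. The second minimum sits 1.9 kcal/mol above the first. On end minus start the forecaster named -3.5 kcal/mol, which is 5.4 kcal/mol too low. Zero-point energy is left out of the electronic energies.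

A: And the hydride?

B: Ir7-H7 is 1.60 Å in the first minimum and 1.93 Å in the transition structure. For Ir7-H7 at the transition state the forecast stood at 1.70 Å, 0.23 Å too short. C4-H7 is 1.24 Å at the transition state and 1.10 Å in the second minimum. The guess for C4-H7 at the saddle point, 1.68 Å, was 0.44 Å too long. At the saddle point the hydride lies nearer to carbon than to the metal but still bridges both, and the proton is on the move.

A: And the proton?

B: N3-H3 runs from 1.02 Å in the first minimum to 1.09 Å at the transition state. The saddle-point length of O5-H3 is left out, as the method fixes it less well. In the second minimum O5-H3 measures 0.99 Å.

A: What happens to the carbonyl and the metal's nitrogens?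

B: O5-C4 is 1.22 Å in the first minimum, 1.31 Å at the saddle and 1.41 Å in the second minimum. In the first minimum Ir7-N3 is 2.15 Å, at the transition state 2.11 Å, in the second minimum 1.98 Å. Ir7-N6 goes from 2.12 Å through 2.08 Å at the saddle point to 2.02 Å.

A: And the angles along the transfer?

B: The angle Ir7-H7-C4 is 155° in the transition state, and the angle N3-H3-O5 is 163° at the saddle point. The aromatic ring on C4 faces the ring ligand of Ir7, and the opposite arrangement was not computed. The remaining steps of the cycle were not computed.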